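The forecaster saw the structures and the bonds that change and saw no energy, length or charge from the calculation. The step as drawn is `[CH:5]#[N+:4][S-:6].c1cc([C:8]2=[CH:1]CCC2)co1>>c1cc([C@@:8]23CCC[C@@H:1]2[S:6][N:4]=[CH:5]3)co1`. As drawn, from left to right, this step is a 1,3-dipolar cycloaddition of a nitrile sulfide to an alkene. Partner A is `[CH:5]#[N+:4][S-:6]`, which bears N4, C5 and S6, and partner B is `[CH:1]1=[C:8](c2ccoc2)CCC1`, which bears C1 and C8. In partner A, C5 carries a hydrogen and a triple bond to N4, and N4 is bonded to S6, with a formal plus on nitrogen and a formal minus on sulfur. Partner B is a cyclopentene. C1 and C8 are the two ends of its double bond, C1 carries a hydrogen, and C8 carries the furan ring. Bonds C5-C8 and S6-C1 form, C8-C1 drops to a single bond, and C5-N4 drops from a triple to a double bond. The product holds a new five-membered ring with sulfur and nitrogen in it, fused to the cyclopentane ring. C8 ends up as a quaternary carbon bearing the furan ring.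

The forecaster pictured a single transition state for both new bonds. It reasoned that C5 is the electrophilic end of the dipole. The forecaster reasoned that C8 is the nucleophilic end of the alkene, with the furan ring conjugated to it, but was probably mistaken, as that ring should make the far carbon, C1, the nucleophilic end. It expected C5-C8 to have the length of a nascent carbon-carbon bond at the transition state. The forecaster reasoned that sulfur is large and soft and that its bonds are long. It expected S6-C1 to be noticeably longer at the transition state than a nascent carbon-carbon bond. For the barrier, the forecaster thought of nitrile sulfides as reactive dipoles with a small frontier-orbital gap toward alkenes. It expected the trisubstituted alkene with its flat aryl group to raise the barrier through lost conjugation at C8. The forecaster argued that organising the two partners should add a further cost. The forecaster judged the step strongly exergonic, with two pi bonds traded for two sigma bonds and a ring. It expected an early transition state with both forming bonds still long relative to their final values.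

Now to the computed path. The path runs in one stage. The optimised saddle point has C5-C8 measuring 2.21 Å at the transition state. The forecast of 2.18 Å for C5-C8 was 0.03 Å too short, which counts as a hit. The sulfur side of the new ring has S6-C1 measuring 2.78 Å. The forecast of 2.55 Å for S6-C1 was 0.23 Å too short. In the product ring the two bonds come to C5-C8 measuring 1.53 Å at the product end of the path and S6-C1 measuring 1.86 Å.

The next question is how far the bonding has gone at the saddle point. Bond orders are Wiberg bond orders in the IAO basis and charges are IAO charges, at B3LYP-D3(BJ)/def2-SVP. The two new bonds show C5-C8 with a bond order of 0.28 at the transition state and S6-C1 with a bond order of 0.26. The bonds of the partners that carry multiple-bond character show C5-N4 with a bond order of 2.24 and C8-C1 with a bond order of 1.52. C5-C8 has covered 29% of the way to its product bond order, and S6-C1 has covered 27% of the way to its product bond order. On average the two forming bonds stand at 28% of their change in bond order. The blind forecast that the transition state would be early holds: the transition state is early. Between the two molecules, partner A has taken up 0.03 e of charge at the transition state, and partner B has given up 0.03 e of charge at the transition state.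

The energies come last. Barriers are counted from the complex of the two partners; unless something else is named they are given in free energy (low modes after Grimme, 1 M), in the gas phase, at ωB97M-V/def2-TZVP//B3LYP-D3(BJ)/def2-SVP. Reaching the geometry of the saddle point costs each partner energy: the electronic distortion energy of partner B at B3LYP-D3(BJ)/def2-SVP in the gas phase, 6.1 kcal/mol, is smaller than that of partner A, 15.6 kcal/mol. Against that cost stands an electronic interaction energy of -17.4 kcal/mol between the two distorted partners at the transition state at B3LYP-D3(BJ)/def2-SVP in the gas phase. For the whole step the calculation gives a reaction energy in free energy (low modes after Grimme, 1 M) between the minima at the two ends of the path at ωB97M-V/def2-TZVP//B3LYP-D3(BJ)/def2-SVP in the gas phase that comes to -39.1 kcal/mol. As a first figure for the saddle point, the step has a barrier in electronic energy above the separated molecules at B3LYP-D3(BJ)/def2-SVP in the gas phase that comes to 4.2 kcal/mol. The figure for the climb from the complex is a barrier in free energy (low modes after Grimme, 1 M) above the complex of the two partners at ωB97M-V/def2-TZVP//B3LYP-D3(BJ)/def2-SVP in the gas phase that comes to 17.0 kcal/mol. The blind forecast of 22.0 kcal/mol for the barrier in free energy (low modes after Grimme, 1 M) above the complex of the two partners at ωB97M-V/def2-TZVP//B3LYP-D3(BJ)/def2-SVP in the gas phase was 5.0 kcal/mol too high.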